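`COC(=O)Oc1ccc(/[N:1]=[CH:7]/[C:9](C)=[N+:3]=[N-:4])cc1`

Which bonds have to be made and which broken among N1, C7, C9, N3 and N4? Read them off the step as drawn: `COC(=O)Oc1ccc(/[N:1]=[CH:7]/[C:9](C)=[N+:3]=[N-:4])cc1>>COC(=O)Oc1ccc(-[n:1]2[cH:7][c:9](C)[n:3][n:4]2)cc1`. The step drawn here, read from left to right, is a ring closure of an alpha-diazoimine to a 1,2,3-triazole.

Look at the left side, and you find an open chain on a benzene ring. N1 is bonded to that ring and carries a double bond to C7. C7 bears one hydrogen and a single bond to C9. What sits on C9? A methyl group and a double bond to N3, and N3 is double-bonded in turn to the terminal N4. N3 carries a formal plus charge, N4 a formal minus charge. Para to N1, the benzene ring bears the oxygen of a methyl carbonate group.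

Now the right side. You have a neutral five-membered ring made up of N1, C7, C9, N3 and N4. The benzene ring stands on N1, the hydrogen on C7 and the methyl group on C9, while N3 and N4 carry no substituent and no formal charge.

What is new on this side? One bond, N1-N4, forms, and it joins the two ends of the chain. What is gone? No bond breaks. Write the ring with alternating single and double bonds, and N1-C7 and C9-N3 each drop to a single bond, while C7-C9 rises to a double bond.

Only the level of the energy changes: the geometries are those of B3LYP-D3(BJ)/def2-SVP; electronic energies in the gas phase are used throughout; by reaction energy is meant the difference between the minima at the two ends of the path. This step's reaction energy reads -23.7 kcal/mol at M06-2X/def2-TZVP and -26.2 kcal/mol at ωB97M-V/def2-TZVP; that is a shift of -2.5 kcal/mol. Over 38 counted steps of this class, the shift has its median at -2.5 kcal/mol; -2.6 kcal/mol to -2.3 kcal/mol holds eight of ten; this step, one of those counted, lies inside that span. As to a further step of the class, the reaction energy at ωB97M-V/def2-TZVP is estimated as the one at M06-2X/def2-TZVP less 2.5 kcal/mol; the margin is 0.2 kcal/mol (how far the span above reaches from its median); such a margin covers the move from one level to the other and says nothing of the error left at the second. Worked on this step, -23.7 kcal/mol less 2.5 kcal/mol makes -26.2 kcal/mol: the value at ωB97M-V/def2-TZVP, to the tenth.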